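Two bonds have to be made in `O=[C:5]=[C:9](F)F.CC[C:2]#[C:7]C(C)(C)C>>CC[C:2]1=[C:7](C(C)(C)C)[C:5](=O)[C:9]1(F)F`: C9-C2 forms, and C5-C7 forms. No drawn bond breaks outright, but two existing bonds change as well. C9-C5, double on the left, drops to a single bond. C7-C2, triple on the left, stands as a double bond on the right. The step drawn here, read from left to right, is a [2+2] cycloaddition of a ketene with an alkyne to a cyclobutenone. In the ketene, C5 carries the oxygen and C9 carries both fluorines. In the alkyne, C2 carries the ethyl group and C7 carries the tert-butyl group. The new bonds thus join the fluorine-bearing carbon to the ethyl-bearing carbon and the carbonyl carbon to the tert-butyl-bearing carbon. The ring of the drawn product holds four carbons, in the sequence C2, C7, C5, C9, with the oxygen outside the ring on C5. The saddle point and the minima on both sides were optimised at B3LYP-D3(BJ)/def2-SVP; M06-2X/6-31G(d) and ωB97X-D/def2-TZVP enter as single points on those geometries. How high is the barrier of this step at each of the three levels? How far does the number differ from one level to the next? And what energy separates the two ends of the path? The setting, unless another is named: electronic energy, B3LYP-D3(BJ)/def2-SVP, the gas phase, with a barrier measured from the complex of the two partners.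

The single points are taken in the order named above, each against the geometry's own level. In electronic energy in the gas phase, the change from B3LYP-D3(BJ)/def2-SVP to M06-2X/6-31G(d)//B3LYP-D3(BJ)/def2-SVP moves the barrier, counted from the complex of the two partners, by 0.4 kcal/mol: the two values count as about the same. Next comes the other single point. In electronic energy in the gas phase, the change from B3LYP-D3(BJ)/def2-SVP to ωB97X-D/def2-TZVP//B3LYP-D3(BJ)/def2-SVP raises the barrier, counted from the complex of the two partners, by 1.8 kcal/mol. With the shifts in hand, the barriers themselves can be set down, the geometry's own level at the head of the line. On the geometries optimised at B3LYP-D3(BJ)/def2-SVP, the saddle point's and those of the minima on both sides, the barrier in electronic energy above the complex of the two partners in the gas phase comes to 4.2 kcal/mol at B3LYP-D3(BJ)/def2-SVP, 4.6 kcal/mol at M06-2X/6-31G(d) and 6.0 kcal/mol at ωB97X-D/def2-TZVP.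

The two ends of the path remain, and the three levels come in the same order. The step carries a reaction energy of -66.6 kcal/mol at B3LYP-D3(BJ)/def2-SVP in the gas phase, in electronic energy, between the minima at the two ends of the path. Beside that entry stands a reaction energy of -69.2 kcal/mol at M06-2X/6-31G(d)//B3LYP-D3(BJ)/def2-SVP in the gas phase, in electronic energy, between the minima at the two ends of the path. The third entry is a reaction energy of -69.4 kcal/mol at ωB97X-D/def2-TZVP//B3LYP-D3(BJ)/def2-SVP in the gas phase, in electronic energy, between the minima at the two ends of the path.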